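`[CH:6]#[N+:1][S-:9].C[C:5](C)=[CH:4]c1ccc(Br)cc1>>C[C:5]1(C)[CH:6]=[N:1][S:9][C@@H:4]1c1ccc(Br)cc1`

`[CH:6]#[N+:1][S-:9].C[C:5](C)=[CH:4]C=O>>C[C:5]1(C)[CH:6]=[N:1][S:9][C@@H:4]1C=O`

One class holds both reactions shown: taken from left to right as drawn, either one is a 1,3-dipolar cycloaddition of a nitrile sulfide to an alkene.

The 4-bromophenyl member and the formyl member start from the same nitrile sulfide, a three-atom chain with C6 at one end, S9 at the other and N1 in the middle; N1 carries the positive charge and S9 the negative one. On the left-hand side it stands beside an alkene with the double bond C5-C4, where C5 carries two methyl groups and C4 carries one hydrogen and one other group. The right-hand side of each reaction is a single neutral molecule built on a five-membered ring. Going round that ring, the atoms read C5, C6, N1, S9, C4. In both members, C6-C5 and S9-C4 form. No bond is gone outright, but C5-C4 drops to a single bond, and C6-N1, drawn triple on the left-hand side, is drawn double on the right-hand side. The one group that is changed is the other group on C4: a 4-bromophenyl group in the 4-bromophenyl member, a formyl group in the formyl member. On both sides of each reaction, that group sits directly on C4, an atom whose bonds change.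

Lower means further towards the negative; at 1.0 kcal/mol or less apart, two reaction energies are too close to call; at neither level is a structure relaxed again: reactants and products stand as optimised at B3LYP-D3(BJ)/def2-SVP; both reaction energies are defined alike: the difference between the separate, relaxed molecules of the two sides, with the left-hand side subtracted; neither the kind of energy nor the medium changes: each number is an electronic reaction energy in the gas phase.

Taken at B3LYP/def2-SVP, the reaction energy is -33.0 kcal/mol in the 4-bromophenyl member's case and -30.6 kcal/mol in the formyl member's; the 4-bromophenyl member's reaction energy is the lower of the two, by 2.4 kcal/mol.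

The reaction energies at B3LYP-D3(BJ)/def2-SVP are -43.3 kcal/mol (the 4-bromophenyl member) and -39.1 kcal/mol (the formyl member): a difference of 4.2 kcal/mol, and the 4-bromophenyl member lies lower.

The difference, the formyl member's reaction energy less the 4-bromophenyl member's, is itself a reaction energy: that of a formal exchange, the formyl member's reaction run forwards and the 4-bromophenyl member's run backwards.

Between B3LYP/def2-SVP and B3LYP-D3(BJ)/def2-SVP the shifts in reaction energy are -10.3 kcal/mol for the 4-bromophenyl member, -8.5 kcal/mol for the formyl member; the difference was +2.4 kcal/mol and becomes +4.2 kcal/mol: a change of 1.8 kcal/mol.

For this class the count runs over 1,131 pairs, which draw on 621 reactions: a reaction energy shifts by 10.1 kcal/mol in the median, a difference by 0.9 kcal/mol (sizes only); eight in ten differences change by 1.9 kcal/mol at most; 879 pairs can be ranked at B3LYP/def2-SVP, and at B3LYP-D3(BJ)/def2-SVP the ranking is unchanged in 792, reversed in 6 and lost, as too close, in 81; that count includes this pair.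

For a pair of the class that was not counted, estimate the difference at B3LYP-D3(BJ)/def2-SVP by the one at B3LYP/def2-SVP; eight times out of ten the two lie within 1.9 kcal/mol; the lower member stays the lower in 792 of 879 pairs that can be ranked; one reaction energy alone shifts by 10.1 kcal/mol in the median, at least double the 0.9 kcal/mol of a difference; whether either level is right in itself, these counts do not say.

Held against that rule, this pair's difference changes by 1.8 kcal/mol, within the rule's 1.9 kcal/mol; and the 4-bromophenyl member keeps the lower reaction energy from B3LYP/def2-SVP to B3LYP-D3(BJ)/def2-SVP.

How often such an estimate holds was counted on some computed cases of the class; for further cases it may hold less often.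

B3LYP-D3(BJ)/def2-SVP puts the reaction energies too high: on the same geometries ωB97M-V/def2-TZVP gives -51.2 kcal/mol for the 4-bromophenyl member and -49.1 kcal/mol for the formyl member.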